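The groups come straight off the drawing: `COC(OC)[N+:5](=[CH2:6])[CH-:10]/[CH:3]=[CH:1]\[CH3:7]>>COC(OC)[N:5]([CH3:6])/[CH:10]=[CH:3]\[CH:1]=[CH2:7]`. On the left, C6 is a methylene carbon double-bonded to N5. N5 has the formal plus charge and also carries a dimethoxymethyl group. On its other side stands C10, which bears one hydrogen and the formal minus charge. C10 is bonded to C3, C3 and C1 share the double bond of the vinyl group, and C1 carries the methyl carbon C7. H7 is one of the three hydrogens on C7.

The step drawn here, read from left to right, is a [1,6] shift of hydrogen from a methyl group, cis to the dipole on the far carbon of the vinyl group, to the methylene end of a vinyl azomethine ylide, giving an N-methyl-1-aminodiene.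

The H7-C7 bond breaks and the H7-C6 bond forms. Along the chain, C7-C1 rises to a double bond, C1-C3 drops to a single bond and C3-C10 rises to a double bond. N5-C6 drops to a single bond. The product carries no formal charge: C6 is now a methyl group on N5, and C7 is a terminal methylene.

Measured from the reactant at its lowest located minimum, the two barriers share one level, B3LYP-D3(BJ)/def2-SVP in the gas phase, which also gave geometries and harmonic frequencies; in this class one molecule passes through the saddle point. To the electronic barrier is added the change in zero-point energy, the energy that a molecule's vibrations keep even at absolute zero. This step's barrier goes from 5.3 kcal/mol in electronic energy to 4.3 kcal/mol with zero-point energy: by -1.0 kcal/mol. 127 steps of the class are counted: their median correction is -1.6 kcal/mol, and four of five run from -2.1 kcal/mol to -1.2 kcal/mol; this step's correction lies over that range. An estimate for a further step of the class: its electronic barrier with 1.6 kcal/mol taken off, give or take 0.5 kcal/mol; at least four counted steps in five bear that out. The rule's answer for this step is 3.7 kcal/mol, the calculated barrier 4.3 kcal/mol; they part by 0.6 kcal/mol: outside the margin.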